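Exam question: when `[CH2-][N+]#CC` adds to `C#COC`, the two ends of each molecule can pair up in two ways, so which pairing has the lower barrier, and what can be said about the two transition states?

The answer starts from the drawings. In `C[C:2]#[N+:3][CH2-:9]` the methyl group sits on C2. C2 is joined to N3, and N3 is joined to the methylene end, C9, which bears hydrogens alone. In `CO[C:4]#[CH:7]` the methoxy group sits on C4, while C7 bears one hydrogen. Each molecule thus offers one substituted carbon, C2 or C4, and one unsubstituted carbon, C9 or C7.

Two bonds form on either path, and the same four carbons take part. The substituted carbon at substituted carbon path is drawn as `C[C:2]#[N+:3][CH2-:9].CO[C:4]#[CH:7]>>CO[C:4]1=[CH:7][CH2:9][N:3]=[C:2]1C`. Here C2-C4 forms and C9-C7 forms, and the product is `COC1=CCN=C1C`, with the methyl-bearing and methoxy-bearing carbons joined to each other. The substituted carbon at unsubstituted carbon path is drawn as `C[C:2]#[N+:3][CH2-:9].CO[C:4]#[CH:7]>>CO[C:4]1=[CH:7][C:2](C)=[N:3][CH2:9]1`. Here C2-C7 forms and C9-C4 forms, and the product is `COC1=CC(C)=NC1`. Each product, as drawn, holds a five-membered ring of four carbons and one nitrogen.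

From these structures the forecaster reasoned that the nitrile ylide would donate electrons into the alkyne. The forecaster thought that C2 would have carbene-like character and the largest share of the high-lying occupied orbital. The forecaster argued that C9 would behave as the accepting end of that molecule. On the alkyne, the methoxy group was thought to push electron density onto C7. C4 would then be the site with the larger accepting coefficient. Matching these sites should pair C2 with C4 and C9 with C7. The forecaster judged that the other pairing would be mismatched and would lose some stabilizing charge transfer. The forecaster expected that the substituted carbon at substituted carbon path would have the lower barrier, and it guessed a value for the gap.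

Energies are given in electronic energy at ωB97M-V/def2-TZVP//B3LYP-D3(BJ)/def2-SVP in the gas phase and a barrier is counted from the separated molecules, unless something else is named. On the order of the two barriers, the blind forecast that the substituted carbon at substituted carbon path would have the lower barrier holds: the barrier in electronic energy above the separated molecules at ωB97M-V/def2-TZVP//B3LYP-D3(BJ)/def2-SVP in the gas phase on the substituted carbon at unsubstituted carbon path, 7.9 kcal/mol, is higher than that on the substituted carbon at substituted carbon path, 6.7 kcal/mol. The blind forecast of 3.0 kcal/mol for the gap by which the substituted carbon at substituted carbon path would lie below the other, both barriers taken in electronic energy above the separated molecules at ωB97M-V/def2-TZVP//B3LYP-D3(BJ)/def2-SVP in the gas phase, came out 1.8 kcal/mol too large, which counts as a hit.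

The two paths can now be set side by side. The substituted carbon at substituted carbon path is favoured over the substituted carbon at unsubstituted carbon path, of the paths computed. In numbers, the barrier in electronic energy above the separated molecules at ωB97M-V/def2-TZVP//B3LYP-D3(BJ)/def2-SVP in the gas phase of the substituted carbon at unsubstituted carbon path lies 1.2 kcal/mol above that of the substituted carbon at substituted carbon path.

The next question is what the two transition states look like. Bond orders are Wiberg bond orders in the IAO basis and charges are IAO charges, at B3LYP-D3(BJ)/def2-SVP. Seen along the reaction coordinate, the transition state is early in both paths. C2-C4 stands at 20% of its change in bond order at the transition state of the substituted carbon at substituted carbon path, and C9-C7 stands at 15% of its change in bond order. Turning to the rival pairing, C2-C7 stands at 15% of its change in bond order at the transition state of the substituted carbon at unsubstituted carbon path, and C9-C4 stands at 20% of its change in bond order. At the transition state of the substituted carbon at unsubstituted carbon path, C9-C4 and C2-C7 are about equally far along.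

The four carbons that make the new bonds can also be compared through their charges. On the substituted carbon at substituted carbon path, the transition state shows 0.06 e on C2 at the transition state of the substituted carbon at substituted carbon path, 0.13 e on C4 and -0.38 e on C7. The transition state of the rival path shows 0.04 e on C2 at the transition state of the substituted carbon at unsubstituted carbon path, 0.11 e on C4 and -0.35 e on C7. For the methylene end, the charge on C9 at the transition state of the substituted carbon at substituted carbon path, -0.27 e, and that at the transition state of the substituted carbon at unsubstituted carbon path, -0.25 e, are about the same.

The two ring products come next. The reaction energy in electronic energy between the separate, relaxed molecules of the two sides at ωB97M-V/def2-TZVP//B3LYP-D3(BJ)/def2-SVP in the gas phase on the substituted carbon at unsubstituted carbon path, -108.8 kcal/mol, is lower than that on the substituted carbon at substituted carbon path, -107.3 kcal/mol.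

One comparison of barriers remains. The barrier in electronic energy above the separated molecules at B3LYP-D3(BJ)/def2-SVP in the gas phase on the substituted carbon at substituted carbon path, 4.4 kcal/mol, is lower than that on the substituted carbon at unsubstituted carbon path, 5.9 kcal/mol.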